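Let us start with what the drawing shows. The reactant is `Clc1ccc([C:5]2=[CH:4][CH:2]=[CH:6]C[CH2:1]2)cc1`, and the step as a whole is `Clc1ccc([C:5]2=[CH:4][CH:2]=[CH:6]C[CH2:1]2)cc1>>Clc1ccc([C:5]2=[CH:1]C[CH2:6][CH:2]=[CH:4]2)cc1`. We have a six-membered ring carrying a chlorophenyl group on C5. C5 is doubly bonded to C4, C4 is singly bonded to C2, and C2 is doubly bonded to C6. On the other side of C5 sits C1, a saturated carbon that carries H1. An unlabelled methylene group joins C1 and C6 and completes the ring. The chlorine stands at the para position of the aryl ring, opposite the carbon that is joined to C5.

What has to happen? H1-C1 breaks and H1-C6 forms. Along the carbon chain, C1-C5 rises to a double bond and C4-C2 rises to a double bond. C5-C4 drops to a single bond, and C2-C6 drops to a single bond. The product is `Clc1ccc([C:5]2=[CH:1]C[CH2:6][CH:2]=[CH:4]2)cc1`, again a ring with two double bonds next to each other, and the aryl group is still on C5.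

From the structures alone, one would expect a hydrogen shift from one end of the diene system to the other, with the hydrogen bridging C1 and C6 in a cyclic arrangement. The forecaster reasoned that the aryl group sits on neither the carbon that gives up the hydrogen nor the one that receives it, so that it could not polarise the transfer. It expected the breaking and the making of the two bonds to hydrogen to run together. The forecaster pictured the hydrogen roughly equidistant from the two carbons, so the transition state should be central and the path should run in one stage. The forecaster thought that the aryl group would bring the barrier down only marginally.

Now we walk along the path. Two conventions go on the board before anything else: the level is B3LYP-D3(BJ)/def2-SVP in the gas phase and the energies are given in electronic energy, unless something else is named; a barrier is counted from the minimum at the reactant end of the path. And for the bonds, the bond orders are of Wiberg's kind, in the IAO basis and the charges are IAO charges.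

We look at the hydrogen between its two carbons at the top of the profile: at 50% of the stretch of the path in which the bonds change the electronic energy at B3LYP-D3(BJ)/def2-SVP in the gas phase is 44.6 kcal/mol above the minimum at the reactant end of the path, with H1-C6 at 1.51 Å (bond order 0.44), H1-C1 at 1.53 Å (0.44). Where is the saddle point in that stretch? The transition state lies at 50% of the stretch of the path in which the bonds change. On its position, the blind forecast that the transition state would be central holds: judged by how far the bond changes have come, the transition state is central.

How high is the top? For the path itself we have a barrier in electronic energy above the minimum at the reactant end of the path at B3LYP-D3(BJ)/def2-SVP in the gas phase that comes to 44.6 kcal/mol. Right beside it, on the same geometries, stands a barrier in electronic energy above the minimum at the reactant end of the path at ωB97M-V/def2-TZVP//B3LYP-D3(BJ)/def2-SVP in the gas phase that comes to 45.2 kcal/mol. The blind forecast of 36.0 kcal/mol for the barrier in electronic energy above the minimum at the reactant end of the path at B3LYP-D3(BJ)/def2-SVP in the gas phase came out 8.6 kcal/mol too low.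

Next we ask where H1 stands toward the product end, and what the two bonds to it look like there: at 93% of the stretch of the path in which the bonds change the electronic energy at B3LYP-D3(BJ)/def2-SVP in the gas phase is 22.3 kcal/mol above the minimum at the reactant end of the path, with H1-C6 at 1.13 Å (bond order 0.86), H1-C1 at 2.01 Å (0.05).

What about the sequence of the two bonds to hydrogen? H1-C1 reaches half of its change at 48% of the stretch of the path in which the bonds change, and H1-C6 reaches half of its change at 52% of that stretch. Turning to the sequence as a whole: the blind forecast that the two bonds would change together along the path holds: along the path H1-C1 and H1-C6 change together.

That leaves the shape of the profile. The forecast that the path would run in one stage holds: the path has a single stage.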